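At the reactant end of the path stands `N[C:1](C(=O)O)([OH:8])[CH:7]=[C:3]=[O:6]`, with every bond still as drawn. C1 is a saturated carbon that carries four substituents: an amino group, a carboxylic acid group, the hydroxyl oxygen O8 and the carbon C7. C7 bears one hydrogen and opens a ketene unit, in which it is doubly bonded to C3, and C3 in turn is doubly bonded to the terminal oxygen O6. The product is `N/[C:1](C(=O)O)=[CH:7]/[C:3](=[O:6])[OH:8]`. Here O8, still carrying its hydrogen, is attached to C3, which has become the carbon of a second carboxylic acid group, and C1 and C7 are joined by a double bond.

Reading one structure against the other gives the list of changes. C3-O8 forms. C1-O8 breaks. C3-C7 drops to a single bond, and C1-C7 rises to a double bond. The hydroxyl group therefore moves as a unit from C1 to C3, across the carbon C7 that links them. The atoms C1, C7, C3 and O8 are the reacting atoms, and at the transition state they form a ring of four atoms.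

Several things remain open. How high is the barrier for such a migration? Where on the path does the transition state lie? How long are the two bonds to O8 at a point on the way up, and what is left of them at the product end?

Two conventions are needed for the answers. For the energies, the level is B3LYP-D3(BJ)/def2-SVP in the gas phase and the energies are given in electronic energy, unless something else is named; a barrier is counted from the minimum at the reactant end of the path. For the bonds, by bond order is meant the Wiberg bond order in the IAO basis.

The thing to look at on the way up is O8, which is held by C1 and faces C3 across the ring. In the calculation, at 26% of the stretch of the path in which the bonds change the electronic energy at B3LYP-D3(BJ)/def2-SVP in the gas phase is 16.5 kcal/mol above the minimum at the reactant end of the path, with C3-O8 at 1.97 Å (bond order 0.26), C1-O8 at 1.68 Å (0.65).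

Next comes the top of the profile and its position. As computed, the transition state comes at 44% of the stretch of the path in which the bonds change. On the character of this saddle point, judged by how far the bond changes have come, the transition state is central. The height of the profile at the level of the geometry is a 21.6 kcal/mol barrier in electronic energy above the minimum at the reactant end of the path at B3LYP-D3(BJ)/def2-SVP in the gas phase. A single-point energy on the same geometries yields a 26.0 kcal/mol barrier in electronic energy above the minimum at the reactant end of the path at ωB97M-V/def2-TZVP//B3LYP-D3(BJ)/def2-SVP in the gas phase.

Do the bond changes come in separate episodes? The analysis of the bond orders finds that along the path the bonds change in one stage. For the two bonds to O8 the midpoints of change are located individually: C1-O8 reaches half of its change at 40% of the stretch of the path in which the bonds change, and C3-O8 reaches half of its change at 47% of that stretch.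

What remains is the product end, where the question is how O8 stands to its old partner C1 and to its new partner C3, and where the energy lies with respect to the starting minimum. There, at 99% of the stretch of the path in which the bonds change the electronic energy at B3LYP-D3(BJ)/def2-SVP in the gas phase is 4.1 kcal/mol below the minimum at the reactant end of the path, with C3-O8 at 1.40 Å (bond order 0.95), C1-O8 at 2.47 Å (0.01).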